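Look at the drawing before you look at any number: `FC(F)[C:7]#[N+:4][CH2-:3].FC(F)(F)[N:8]=[CH2:1]>>FC(F)[C:7]1=[N:4][CH2:3][N:8](C(F)(F)F)[CH2:1]1`. What sits on the reacting atoms? C7 carries a difluoromethyl group and is triple-bonded to N4, which holds a formal positive charge. Bonded to N4 is C3, a methylene end with a formal negative charge. In `[CH2:1]=[N:8]C(F)(F)F`, N8 carries a trifluoromethyl group and is double-bonded to C1, another methylene end. Which bonds must change? C7-C1 forms, C3-N8 forms, C7-N4 drops to a double bond, and C1-N8 drops to a single bond. The product `FC(F)C1=NCN(C(F)(F)F)C1` is a ring of five atoms. As drawn, from left to right, this step is a 1,3-dipolar cycloaddition of a nitrile ylide to an imine.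

The saddle point and the minima on both sides were optimised at B3LYP-D3(BJ)/def2-SVP, and every other level you meet today is a single point on those same structures. Three questions are open. What does each level do to the barrier? How high is the barrier at each one? And where does the reaction energy come out? For what comes now, the level is B3LYP-D3(BJ)/def2-SVP in the gas phase, the energies are given in electronic energy and a barrier is counted from the complex of the two partners, unless something else is named.

Take the shifts first. What happens when you leave the geometry's own level? Set against B3LYP-D3(BJ)/def2-SVP, B3LYP/6-31G(d)//B3LYP-D3(BJ)/def2-SVP raises the barrier, counted from the complex of the two partners, by 1.2 kcal/mol; both barriers are in electronic energy in the gas phase. What does the dispersion term do? At B3LYP-D3(BJ)/def2-SVP, in electronic energy, the D3(BJ) dispersion term lowers the barrier, counted from the complex of the two partners, by 1.6 kcal/mol. And with the basis set changed? Set against B3LYP-D3(BJ)/def2-SVP, B3LYP-D3(BJ)/def2-TZVP//B3LYP-D3(BJ)/def2-SVP raises the barrier, counted from the complex of the two partners, by 1.1 kcal/mol; both barriers are in electronic energy in the gas phase. And with functional and basis set both changed? Set against B3LYP-D3(BJ)/def2-SVP, ωB97X-D/def2-TZVP//B3LYP-D3(BJ)/def2-SVP raises the barrier, counted from the complex of the two partners, by 2.4 kcal/mol; both barriers are in electronic energy in the gas phase.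

How high, then, is the barrier itself? Keeping the structures of the saddle point and of the minima on both sides as B3LYP-D3(BJ)/def2-SVP gave them, the barrier in electronic energy above the complex of the two partners in the gas phase is 2.0 kcal/mol at B3LYP-D3(BJ)/def2-SVP, 3.2 kcal/mol at B3LYP/6-31G(d), 3.6 kcal/mol at B3LYP/def2-SVP, 3.1 kcal/mol at B3LYP-D3(BJ)/def2-TZVP, 3.0 kcal/mol at ωB97X-D/def2-SVP and 4.4 kcal/mol at ωB97X-D/def2-TZVP.

Now the two ends of the path, in the same order of levels. You start from a reaction energy that comes to -64.3 kcal/mol in electronic energy between the minima at the two ends of the path at B3LYP-D3(BJ)/def2-SVP in the gas phase. Next stands a reaction energy that comes to -63.3 kcal/mol in electronic energy between the minima at the two ends of the path at B3LYP/6-31G(d)//B3LYP-D3(BJ)/def2-SVP in the gas phase. Beside it you have a reaction energy that comes to -62.7 kcal/mol in electronic energy between the minima at the two ends of the path at B3LYP/def2-SVP//B3LYP-D3(BJ)/def2-SVP in the gas phase. Then comes a reaction energy that comes to -58.9 kcal/mol in electronic energy between the minima at the two ends of the path at B3LYP-D3(BJ)/def2-TZVP//B3LYP-D3(BJ)/def2-SVP in the gas phase. The next entry is a reaction energy that comes to -73.7 kcal/mol in electronic energy between the minima at the two ends of the path at ωB97X-D/def2-SVP//B3LYP-D3(BJ)/def2-SVP in the gas phase. The row closes with a reaction energy that comes to -68.4 kcal/mol in electronic energy between the minima at the two ends of the path at ωB97X-D/def2-TZVP//B3LYP-D3(BJ)/def2-SVP in the gas phase.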